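`[CH:2]#[CH:9].CCC[S:7][OH:4]>>CCC[S@:7]([CH:9]=[CH2:2])=[O:4]`

`[CH:2]#[CH:9].c1cncc([S:7][OH:4])c1>>c1cncc([S@:7]([CH:9]=[CH2:2])=[O:4])c1`

Taken from left to right as drawn, each of the two reactions is a syn addition of a sulfenic acid to an alkyne over five centres, giving the vinyl sulfoxide.

Both reactions start from one alkyne, whose carbons are C2 and C9, and in both the second molecule on the left-hand side is a sulfenic acid, with O4 on S7 and H4 on O4. The right-hand side of each reaction holds a single molecule. That molecule has two bonds that the left-hand side lacks, C2-H4 and C9-S7, and the bond O4-H4 is gone from it. C2-C9, a triple bond on the left, is a double bond on the right. The sulfur-oxygen bond, drawn single on the left, is drawn double on the right, where S7 also has a defined configuration. The one group that differs between the members stands on S7. In the propyl member it is an open chain of three carbons, and in the 3-pyridyl member it is a six-membered ring containing one nitrogen. That ring is attached through a carbon, with one ring atom between this carbon and the nitrogen. On both sides of each reaction the group is bound directly to S7, an atom whose bonds change. None of the bonds that form or break lies within the group.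

Gas phase and electronic energy are common to the four reaction energies; a difference of 1.0 kcal/mol or less is too close to call; above that, the lower reaction energy is the more negative or less positive one; for both members the reaction energy is taken between the separate, relaxed molecules of the two sides, right-hand side less left-hand side; the structures of reactants and products were optimised once, at B3LYP-D3(BJ)/def2-SVP, and both levels use them.

Taken at M06-2X/def2-TZVP, the reaction energy is -30.2 kcal/mol in the propyl member's case and -27.7 kcal/mol in the 3-pyridyl member's: a difference of 2.5 kcal/mol, and the propyl member lies lower.

At ωB97M-V/def2-TZVP the reaction energy of the propyl member is -32.4 kcal/mol and that of the 3-pyridyl member -30.6 kcal/mol; the two differ by 1.8 kcal/mol, with the propyl member the lower.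

Subtracting the propyl member's reaction energy from the 3-pyridyl member's gives the energy of a formal exchange: the 3-pyridyl member's reaction forwards, the propyl member's backwards.

From M06-2X/def2-TZVP to ωB97M-V/def2-TZVP, -2.2 kcal/mol is the shift of the propyl member's reaction energy and -2.9 kcal/mol that of the 3-pyridyl member's; the difference was +2.5 kcal/mol and becomes +1.8 kcal/mol: a change of 0.7 kcal/mol.

For 279 counted pairs from 200 reactions of the class, one reaction energy shifts by 2.9 kcal/mol and a pair's difference by 0.2 kcal/mol (median sizes); in eight pairs out of ten the difference changes by 0.7 kcal/mol at most; of 184 pairs with a lower member at M06-2X/def2-TZVP, that member is still the lower at ωB97M-V/def2-TZVP in 170, the other one in none, and the call is too close in 14; the pairs counted for the class include this pair.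

For a pair of the class that was not counted, take the difference at ωB97M-V/def2-TZVP to be its value at M06-2X/def2-TZVP: within 0.7 kcal/mol of that value eight times out of ten; the lower member stays the lower in 170 of 184 pairs that can be ranked; a difference changes by 0.2 kcal/mol in the median, a reaction energy on its own shifts by 2.9 kcal/mol: at least twice as much; agreement between the two settings is counted; the accuracy of either level is a separate matter.

In this pair the difference changes by 0.7 kcal/mol, within the rule's 0.7 kcal/mol; and the propyl member keeps the lower reaction energy from M06-2X/def2-TZVP to ωB97M-V/def2-TZVP.

How often such an estimate holds was counted on some computed cases of the class; for further cases it may hold less often.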